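How high is the barrier of this step, when one saddle point seems to carry several different numbers?

Start with the drawing: `COC(OC)/[CH:4]=[CH:7]\[CH2:6][O:3][C:2]#[N:9]>>COC(OC)[C@@H:4]([CH:7]=[CH2:6])[N:9]=[C:2]=[O:3]`. C4 carries a carbon with two methoxy groups and is doubly bonded to C7. C7 is joined to the methylene carbon C6, which holds O3, and O3 carries the cyano group, C2 triple-bonded to N9. Across the arrow, N9-C4 forms and O3-C6 breaks. C7-C4 drops to a single bond, C2-N9 drops to a double bond, and C6-C7 and C2-O3 each rise to a double bond. At the transition state the reacting atoms form a ring of six atoms. The step drawn here, read from left to right, is a [3,3]-sigmatropic rearrangement of an allylic cyanate or thiocyanate to an isocyanate or isothiocyanate.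

The forecaster reasoned that the isocyanate unit would be much more stable than the cyanate. It expected the cyanate oxygen to be a good leaving atom and the nitrogen to be a good terminus for the new bond. The forecaster thought the group on C4 would slightly disfavour partial positive character there. The forecaster judged that trading the disubstituted alkene for a terminal vinyl group would trim the energy released. A fairly easy barrier and a clearly exothermic step should follow from these structures.

Now for the number itself. Here the level is ωB97M-V/def2-TZVP//B3LYP-D3(BJ)/def2-SVP in the gas phase, energies are told in electronic energy and a barrier is measured from the reactant at its lowest located minimum, save where something else is named. The saddle point carries a 21.0 kcal/mol barrier in electronic energy above the reactant at its lowest located minimum at ωB97M-V/def2-TZVP//B3LYP-D3(BJ)/def2-SVP in the gas phase. The blind forecast of 24.0 kcal/mol for the barrier in electronic energy above the reactant at its lowest located minimum at ωB97M-V/def2-TZVP//B3LYP-D3(BJ)/def2-SVP in the gas phase turned out 3.0 kcal/mol too high.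

That is the bare electronic energy, and other kinds of energy can be quoted from the same structures. Zero-point energy is the vibrational energy that a molecule keeps even in its lowest state. With that term the step shows a 19.5 kcal/mol barrier in electronic energy with zero-point energy above the reactant at its lowest located minimum at ωB97M-V/def2-TZVP//B3LYP-D3(BJ)/def2-SVP in the gas phase. Enthalpy brings a 19.2 kcal/mol barrier in enthalpy above the reactant at its lowest located minimum at ωB97M-V/def2-TZVP//B3LYP-D3(BJ)/def2-SVP in the gas phase. Free energy comes next, at a 20.3 kcal/mol barrier in free energy (harmonic, 1 atm) above the reactant at its lowest located minimum at ωB97M-V/def2-TZVP//B3LYP-D3(BJ)/def2-SVP in the gas phase. Treating the low modes after Grimme yields a 19.9 kcal/mol barrier in free energy (low modes after Grimme, 1 atm) above the reactant at its lowest located minimum at ωB97M-V/def2-TZVP//B3LYP-D3(BJ)/def2-SVP in the gas phase. Changing the standard state yields a 20.3 kcal/mol barrier in free energy (harmonic, 1 M) above the reactant at its lowest located minimum at ωB97M-V/def2-TZVP//B3LYP-D3(BJ)/def2-SVP in the gas phase and a 19.9 kcal/mol barrier in free energy (low modes after Grimme, 1 M) above the reactant at its lowest located minimum at ωB97M-V/def2-TZVP//B3LYP-D3(BJ)/def2-SVP in the gas phase.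

Now keep the structures and change the method. Going through them, level after level on the same structures (the saddle point and the minima on both sides, from B3LYP-D3(BJ)/def2-SVP), the barrier in electronic energy above the reactant at its lowest located minimum in the gas phase reads 17.0 kcal/mol at B3LYP-D3(BJ)/def2-SVP, 23.5 kcal/mol at M06-2X/6-311+G(d,p), 24.9 kcal/mol at M06-2X/6-31G(d), 23.7 kcal/mol at ωB97X-D/def2-SVP and 21.0 kcal/mol at ωB97M-V/def2-TZVP. Each can be set against the level of the geometry. Here, in electronic energy in the gas phase, the change from B3LYP-D3(BJ)/def2-SVP to M06-2X/6-311+G(d,p)//B3LYP-D3(BJ)/def2-SVP raises the barrier, counted from the reactant at its lowest located minimum, by 6.5 kcal/mol. Next, in electronic energy in the gas phase, the change from B3LYP-D3(BJ)/def2-SVP to M06-2X/6-31G(d)//B3LYP-D3(BJ)/def2-SVP raises the barrier, counted from the reactant at its lowest located minimum, by 7.9 kcal/mol. Then, in electronic energy in the gas phase, the change from B3LYP-D3(BJ)/def2-SVP to ωB97X-D/def2-SVP//B3LYP-D3(BJ)/def2-SVP raises the barrier, counted from the reactant at its lowest located minimum, by 6.7 kcal/mol.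

Continuum solvent models come last. For the polar solvent, at B3LYP-D3(BJ)/def2-SVP, in electronic energy, a conductor-like polarizable continuum model of acetonitrile in place of the gas phase lowers the barrier, counted from the reactant at its lowest located minimum, by 1.4 kcal/mol. The second model of that solvent adds a further entry: at B3LYP-D3(BJ)/def2-SVP, in electronic energy, the SMD (solvation model based on density) continuum model of acetonitrile in place of the gas phase lowers the barrier, counted from the reactant at its lowest located minimum, by 1.6 kcal/mol. Turning to the other solvent, at B3LYP-D3(BJ)/def2-SVP, in electronic energy, a conductor-like polarizable continuum model of toluene in place of the gas phase moves the barrier, counted from the reactant at its lowest located minimum, by 0.7 kcal/mol: the two values count as about the same. Its second model completes the set: at B3LYP-D3(BJ)/def2-SVP, in electronic energy, the SMD (solvation model based on density) continuum model of toluene in place of the gas phase moves the barrier, counted from the reactant at its lowest located minimum, by 0.8 kcal/mol: the two values count as about the same.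

Where does the step lead? The path ends with a reaction energy of -27.2 kcal/mol in electronic energy between the minima at the two ends of the path at ωB97M-V/def2-TZVP//B3LYP-D3(BJ)/def2-SVP in the gas phase. The step has a reaction energy of -27.2 kcal/mol in electronic energy between the reactant and the product, each at its lowest located minimum at ωB97M-V/def2-TZVP//B3LYP-D3(BJ)/def2-SVP in the gas phase. The geometry's own level gives a reaction energy of -30.8 kcal/mol in electronic energy between the minima at the two ends of the path at B3LYP-D3(BJ)/def2-SVP in the gas phase. The blind forecast of -19.0 kcal/mol for the reaction energy in electronic energy between the reactant and the product, each at its lowest located minimum at ωB97M-V/def2-TZVP//B3LYP-D3(BJ)/def2-SVP in the gas phase turned out 8.2 kcal/mol too high.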